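Which groups sit on the reacting atoms? The reaction as drawn is `C[n:3]1[n:9][c:2](-c2c(F)c(F)c(F)c(F)c2F)[o:8][c:4]1=O>>C[N-:3][N+:9]#[C:2]c1c(F)c(F)c(F)c(F)c1F.O=[C:4]=[O:8]`.

As drawn, from left to right, this step is a loss of carbon dioxide from a 1,3,4-oxadiazol-2(3H)-one to a nitrile imine.

N3 carries a methyl group. C2 carries a pentafluorophenyl group, bonded through the one ring carbon that has no fluorine. C4 carries a carbonyl oxygen, which has no label of its own. N9 and O8 carry no group at all.

How are these atoms linked? The heterocycle has five members, running N3, N9, C2, O8, C4, with C4 bonded back to N3. N9 and C2 share the double bond inside this ring, and N3 and O8 each join their two neighbours by single bonds.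

Which bonds break? There are two, C2-O8 and N3-C4, and no new bond between separate atoms appears in the drawing. Each of the two lies in the ring, and their loss leaves two fragments.

What does each fragment contain? One has C4, O8 and the carbonyl oxygen, and it is carbon dioxide, `O=[C:4]=[O:8]`. In it, C4-O8 rises to a double bond.

The other has N3, N9 and C2 with their groups, and it is the nitrile imine `C[N-:3][N+:9]#[C:2]c1c(F)c(F)c(F)c(F)c1F`. In it, C2-N9 rises to a triple bond. N9 bears a formal positive charge and N3 a formal negative charge.

The geometries are those optimised in the gas phase, and a solvent model enters by single-point energies on them; the level is B3LYP-D3(BJ)/def2-SVP throughout, and the kind of energy is electronic; a barrier is counted from the reactant at its lowest located minimum.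

For this step the calculation gives a barrier of 52.8 kcal/mol in the gas phase and of 50.0 kcal/mol in a conductor-like polarizable continuum model of acetonitrile; the shift with the change of medium is -2.8 kcal/mol.

Among the steps counted for the class, 111 in all, the barrier shifts by a median of -4.0 kcal/mol, in eight of ten steps by -5.4 kcal/mol to -2.7 kcal/mol; this step, itself counted, lies within that span.

Turning to a further step of this class, the barrier in the conductor-like model of acetonitrile is estimated as the one in the gas phase less 4.0 kcal/mol; the margin on that is 1.4 kcal/mol, the farthest that the span runs from its median; no error of a continuum model is in that margin, only the spread of the shift.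

On the present step 52.8 kcal/mol less 4.0 kcal/mol comes out at 48.8 kcal/mol; the calculation in the conductor-like model of acetonitrile gives 50.0 kcal/mol, so that 1.2 kcal/mol lies between the two, inside the margin; had nothing been taken off, 2.8 kcal/mol would lie between the two.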